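`F[CH:1](F)[N+:3]#[C-:9]`

The bonds to be made and broken, C1-C9 and C1-N3, stand in the reaction as drawn: `F[CH:1](F)[N+:3]#[C-:9]>>F[CH:1](F)[C:9]#[N:3]`.

The step drawn here, read from left to right, is a rearrangement of an isocyanide to a nitrile.

What is the reactant? It is `[C-:9]#[N+:3][CH:1](F)F`, one open chain of labelled atoms running C1, N3, C9. C1 is a saturated carbon that carries two fluorines and one hydrogen, which makes it the carbon of a difluoromethyl group. N3 is bonded to C1 by a single bond and to C9 by a triple bond. N3 bears a formal positive charge and C9 a formal negative charge. C9 is the terminal atom of the chain, and N3 is its sole neighbour.

What takes part? One molecule stands on each side of the arrow, and both hold the same six atoms: two carbons, one nitrogen, two fluorines and one hydrogen. Neither molecule holds a ring.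

Which bonds are on the list of changes? One bond breaks, C1-N3, and one bond forms, C1-C9. The link between C9 and N3 is drawn as a triple bond on both sides of the arrow. C1 has four neighbours on each side, and three of them, the two fluorines and the hydrogen, are the same on both.

What is new in the product, `[N:3]#[C:9][CH:1](F)F`? The new bond C1-C9 joins the difluoromethyl carbon to the carbon that ended the chain in the reactant. C9 now bears C1 and N3, N3 is the terminal atom with C9 as its sole neighbour, and the two formal charges are gone.

In this class one molecule passes through the saddle point; level, geometries and harmonic frequencies: B3LYP-D3(BJ)/def2-SVP; an ideal gas, 298.15 K, 1 atm; barriers count from the reactant at its lowest located minimum. From electronic to Gibbs free energy a barrier adds three changes: zero-point energy, thermal enthalpy, and entropy times minus the temperature. 49.2 kcal/mol in electronic energy, 47.4 kcal/mol in free energy: a correction of -1.8 kcal/mol. One molecule keeps its translation and nearly all its rotation: the entropy term alone comes to -0.2 kcal/mol. Four in five of 192 counted reactions of the class show a correction from -1.9 kcal/mol to -1.3 kcal/mol, median -1.5 kcal/mol; here it lies inside that range. For a further reaction of the class: its electronic barrier less 1.5 kcal/mol, margin 0.4 kcal/mol: enough in at least four of five counted reactions. What the median correction gives here, 47.7 kcal/mol, misses the computed 47.4 kcal/mol by 0.3 kcal/mol: inside the margin.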